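`O=[C:5]1[CH:1]=[C:8](C(F)(F)F)[C@H:3]1c1ccncc1`

I start with what both paths share. The starting molecule is a four-membered ring with a ketone in it. C5 is the carbonyl carbon. C1 carries one hydrogen and is double-bonded to C8. C8 holds the trifluoromethyl group. C3 holds one hydrogen and the pyridine ring.

Now the fork. The path to the E-alkene runs `O=[C:5]1[CH:1]=[C:8](C(F)(F)F)[C@H:3]1c1ccncc1>>O=[C:5]=[CH:1]/[C:8](C(F)(F)F)=[CH:3]\c1ccncc1`. The path to the Z-alkene runs `O=[C:5]1[CH:1]=[C:8](C(F)(F)F)[C@@H:3]1c1ccncc1>>O=[C:5]=[CH:1]/[C:8](C(F)(F)F)=[CH:3]/c1ccncc1`. The starting rings are drawn as mirror images, but either enantiomer can take either path.

I compare the two lines, and the list of bonds is the same in both. C5-C3 breaks. C5-C1 rises to a double bond. C8-C3 rises to a double bond. C1-C8 drops to a single bond. The ring is gone, and a chain stands in its place.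

I check the labels once more. C5 ends as the central carbon of the ketene, bonded to oxygen and C1. C1 links to C8, and C8 links to C3, which still bears the pyridine ring. The trifluoromethyl group stays on C8 throughout. What differs is the name of the alkene at the far end of the chain: one path goes by E, the other by Z.

Two questions stand open. How high is each barrier? And where do the two transition states part? I take no side yet.

I begin with the one bond that is lost outright. Bond orders are Wiberg bond orders in the IAO basis, at B3LYP-D3(BJ)/def2-SVP. I follow the ring opening one way, and the optimised structure shows C5-C3 at 2.14 Å at the E-alkene transition state. Now I go the other way, and the calculation has C5-C3 at 2.10 Å at the Z-alkene transition state.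

Now the heights. Unless something else is named, an energy here is an electronic energy at ωB97M-V/def2-TZVP on geometries from B3LYP-D3(BJ)/def2-SVP in the gas phase, and a barrier is counted from the reactant at its lowest located minimum. I set the two paths side by side: going from the Z-alkene path to the E-alkene path raises the barrier in electronic energy above the reactant at its lowest located minimum at ωB97M-V/def2-TZVP//B3LYP-D3(BJ)/def2-SVP in the gas phase by 3.2 kcal/mol, from 24.5 kcal/mol to 27.7 kcal/mol. That settles the first question in the calculation: the Z-alkene path is favoured over the E-alkene path, of the paths computed.

On to the second question. What sets the two saddle points apart? I go back to the breaking bond. C5-C3 at the Z-alkene transition state, 2.10 Å, is shorter than that bond at the E-alkene transition state, 2.14 Å. Where does each saddle point stand on the way from ring to chain? The transition state is central in both paths.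

Next I look past the saddle points to the two chains. How does each product compare with its ring? The reaction energy in electronic energy between the separate, relaxed molecules of the two sides at ωB97M-V/def2-TZVP//B3LYP-D3(BJ)/def2-SVP in the gas phase on the E-alkene path, -5.5 kcal/mol, is lower than that on the Z-alkene path, -1.8 kcal/mol.

Last, I turn to the method behind the geometries. The barrier in electronic energy above the reactant at its lowest located minimum at B3LYP-D3(BJ)/def2-SVP in the gas phase on the Z-alkene path, 19.7 kcal/mol, is lower than that on the E-alkene path, 24.2 kcal/mol.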